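Notes to self on one azide step. What the forecaster could see: the structures, the bonds that change, the level and the medium. What stayed hidden from it: every number of the calculation.

The step: `COC(=O)[N:4]=[N+:1]=[N-:2].COC(=O)CC[C:6]#[CH:3]>>COC(=O)CC[c:6]1[n:4](C(=O)OC)[n:1][n:2][cH:3]1`. The step drawn here, read from left to right, is a 1,3-dipolar cycloaddition of an azide to an alkyne. Partner A is `COC(=O)[N:4]=[N+:1]=[N-:2]`, which bears N1, N2 and N4, and partner B is `[CH:3]#[C:6]CCC(=O)OC`, which bears C3 and C6.

Reading the drawing: N4 carries a methoxycarbonyl group, C6 carries a two-carbon chain ending in a methyl ester, and C3 carries a hydrogen. Two bonds form, N4-C6 and N2-C3. The product as drawn holds a five-membered ring with three nitrogens and two carbons.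

The forecaster reasoned that bending the azide and the alkyne into the shape of the forming ring would be costly. It thought that the acyl group on N4 would help somewhat, but it expected only a limited gain from an alkyl alkyne. From that it guessed a figure for the barrier above the complex of the two partners. The forecaster mistook N2 for the more nucleophilic end, which in an azide is the substituted nitrogen, here N4, and reasoned that C3 was the less encumbered and more electrophilic carbon. It expected N2-C3 to be the shorter of the two distances at the transition state and N4-C6 to be the longer. The forecaster concluded that the distortion needed would put the transition state around the midpoint of the path.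

Now the optimised saddle point. It has a single imaginary frequency of 405i cm-1, and along the path the bonds change in one stage. At the terminal carbon the optimised structure has an N2-C3 distance of 2.11 Å at the transition state. The forecast of 2.15 Å for N2-C3 is 0.04 Å longer than the calculated value and counts as a hit. The other new contact is an N4-C6 distance of 2.25 Å. The forecast of 2.35 Å for N4-C6 is 0.10 Å longer than the calculated value and counts as a hit. For scale, the path closes on an N2-C3 distance of 1.37 Å at the product end of the path and an N4-C6 distance of 1.38 Å. On the motion over the saddle point, N2-C3 makes up 69% of the stretching of the two forming bonds in the imaginary mode, while N4-C6 makes up 31% of the stretching of the two forming bonds in the imaginary mode.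

Next the bonds themselves: by bond order is meant the Wiberg bond order in the IAO basis, by charge the IAO charge, at B3LYP-D3(BJ)/def2-SVP. The new contacts carry a bond order of 0.33 for N2-C3 at the transition state and a bond order of 0.24 for N4-C6. The bonds inside the two partners stand at a bond order of 2.17 for N1-N2 and a bond order of 2.52 for C6-C3. Put as progress, N2-C3 has covered 25% of the way to its product bond order, and N4-C6 has covered 20% of the way to its product bond order. The two forming bonds have made 23% of their change in bond order on average. The blind forecast that the transition state would be central does not hold: the saddle point is early.

Then the frontier orbitals. Partner A has the HOMO of partner A at -8.2 eV at B3LYP-D3(BJ)/def2-SVP and the LUMO of partner A at -1.5 eV at B3LYP-D3(BJ)/def2-SVP. Partner B has the HOMO of partner B at -7.3 eV at B3LYP-D3(BJ)/def2-SVP and the LUMO of partner B at 0.0 eV at B3LYP-D3(BJ)/def2-SVP. The gap from the HOMO of partner B to the LUMO of partner A at B3LYP-D3(BJ)/def2-SVP, 5.8 eV, is smaller than the gap from the HOMO of partner A to the LUMO of partner B at B3LYP-D3(BJ)/def2-SVP, 8.2 eV. As for charge, partner A has taken up 0.08 e of charge at the transition state, and partner B has given up 0.08 e of charge at the transition state.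

Energies come next, and here the level is ωB97M-V/def2-TZVP//B3LYP-D3(BJ)/def2-SVP in the gas phase, energies are told in electronic energy and a barrier is measured from the complex of the two partners, save where something else is named. The whole step comes to a -61.6 kcal/mol reaction energy at ωB97M-V/def2-TZVP//B3LYP-D3(BJ)/def2-SVP in the gas phase, in electronic energy, between the minima at the two ends of the path. The calculated price of reaching the saddle point is 22.0 kcal/mol of electronic energy to distort partner A into its transition-state shape at B3LYP-D3(BJ)/def2-SVP in the gas phase. Next to it stands 11.7 kcal/mol of electronic energy to distort partner B into its transition-state shape at B3LYP-D3(BJ)/def2-SVP in the gas phase. The two distorted molecules then meet with an electronic interaction energy of -21.8 kcal/mol between the two distorted partners at the transition state at B3LYP-D3(BJ)/def2-SVP in the gas phase. The 22.0 kcal/mol of electronic energy to distort partner A, the 11.7 kcal/mol of electronic energy to distort partner B and the electronic interaction energy of -21.8 kcal/mol between them add up to the barrier of 11.9 kcal/mol in electronic energy above the separated molecules at B3LYP-D3(BJ)/def2-SVP in the gas phase. Finally, the calculation puts the step at a barrier of 25.8 kcal/mol at ωB97M-V/def2-TZVP//B3LYP-D3(BJ)/def2-SVP in the gas phase, in electronic energy, above the complex of the two partners. The blind forecast of 25.0 kcal/mol for the barrier in electronic energy above the complex of the two partners at ωB97M-V/def2-TZVP//B3LYP-D3(BJ)/def2-SVP in the gas phase lies 0.8 kcal/mol under the calculated value and counts as a hit.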